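Take the reaction as drawn, `O=[N+]([O-])/[CH:3]=[CH:5]/[CH:1]=[CH2:2].O=C1OCC[C:8]1=[CH2:4]>>O=C1OCC[C@@:8]12[CH2:2][CH:1]=[CH:5][C@@H:3]([N+](=O)[O-])[CH2:4]2`, and look at what sits on the reacting atoms. C3 carries the nitro group, and C2, at the other end of the four-carbon chain, is a bare methylene. C4 is a bare methylene as well. C8 is a carbon of the five-membered lactone ring and stands right next to its carbonyl group.

Which bonds have to change? C2-C8 and C3-C4 form. C1-C5 rises to a double bond, while C2-C1, C5-C3 and C8-C4 each drop to a single bond. A new six-membered ring closes, and C8 becomes the spiro centre.

As drawn, from left to right, this step is a Diels-Alder reaction.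

What would a forecaster make of this from the structures alone? The forecaster reasoned that the nitro group and the conjugated ester would leave both partners electron-poor. It expected a barrier somewhat above that of a typical donor-acceptor pairing. The forecaster thought that the open methylene end and the polarized diene would keep the reaction accessible. For the energy of reaction, the forecaster reasoned that two pi bonds would become two sigma bonds, and it expected a strongly exothermic step. The forecaster judged that the spiro centre and the lost conjugation of the nitro group would cost something.

So what do we mean by the barrier? Start with the convention: what follows is electronic energy at ωB97M-V/def2-TZVP on geometries from B3LYP-D3(BJ)/def2-SVP in the gas phase, with each barrier counted from the separated molecules, wherever nothing else is named. Counted that way, the calculation arrives at a 17.9 kcal/mol barrier in electronic energy above the separated molecules at ωB97M-V/def2-TZVP//B3LYP-D3(BJ)/def2-SVP in the gas phase. On the height of this climb, the blind forecast of 22.0 kcal/mol for the barrier in electronic energy above the separated molecules at ωB97M-V/def2-TZVP//B3LYP-D3(BJ)/def2-SVP in the gas phase came out 4.1 kcal/mol too high.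

Now go through the kinds of energy. Take in zero-point energy and you read a 19.7 kcal/mol barrier in electronic energy with zero-point energy above the separated molecules at ωB97M-V/def2-TZVP//B3LYP-D3(BJ)/def2-SVP in the gas phase. Enthalpy gives an 18.9 kcal/mol barrier in enthalpy above the separated molecules at ωB97M-V/def2-TZVP//B3LYP-D3(BJ)/def2-SVP in the gas phase. And free energy? Here you meet a 33.3 kcal/mol barrier in free energy (harmonic, 1 atm) above the separated molecules at ωB97M-V/def2-TZVP//B3LYP-D3(BJ)/def2-SVP in the gas phase.

In the treatment of low modes after Grimme, each vibration's entropy lies between that of a harmonic oscillator and that of a free rotor, the softer the vibration the closer to the rotor, while zero-point energy and enthalpy stay harmonic. That treatment yields a 33.9 kcal/mol barrier in free energy (low modes after Grimme, 1 atm) above the separated molecules at ωB97M-V/def2-TZVP//B3LYP-D3(BJ)/def2-SVP in the gas phase. Switch the standard state and you find a 32.0 kcal/mol barrier in free energy (low modes after Grimme, 1 M) above the separated molecules at ωB97M-V/def2-TZVP//B3LYP-D3(BJ)/def2-SVP in the gas phase. The harmonic counterpart is a 31.4 kcal/mol barrier in free energy (harmonic, 1 M) above the separated molecules at ωB97M-V/def2-TZVP//B3LYP-D3(BJ)/def2-SVP in the gas phase.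

From where do you count? So far you have started from the separated molecules. Start from the complex instead, and the calculation has a 21.3 kcal/mol barrier in electronic energy above the complex of the two partners at ωB97M-V/def2-TZVP//B3LYP-D3(BJ)/def2-SVP in the gas phase. The same zero in free energy gives a 27.0 kcal/mol barrier in free energy (harmonic, 1 atm) above the complex of the two partners at ωB97M-V/def2-TZVP//B3LYP-D3(BJ)/def2-SVP in the gas phase.

Where does the step lead? The path shows a reaction energy that comes to -44.2 kcal/mol in electronic energy between the minima at the two ends of the path at ωB97M-V/def2-TZVP//B3LYP-D3(BJ)/def2-SVP in the gas phase. The geometry method shows a reaction energy that comes to -39.6 kcal/mol in electronic energy between the minima at the two ends of the path at B3LYP-D3(BJ)/def2-SVP in the gas phase. The molecules show a reaction energy that comes to -47.6 kcal/mol in electronic energy between the separate, relaxed molecules of the two sides at ωB97M-V/def2-TZVP//B3LYP-D3(BJ)/def2-SVP in the gas phase. The blind forecast of -40.0 kcal/mol for the reaction energy in electronic energy between the separate, relaxed molecules of the two sides at ωB97M-V/def2-TZVP//B3LYP-D3(BJ)/def2-SVP in the gas phase came out 7.6 kcal/mol too high.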